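`O=[C:6]1O[CH:1]=[CH:2][CH:3]1O`

Four atoms carry every change of this step: C6, C1, C2 and C3, which form a ring of four reacting atoms at the saddle point. The labelled reaction is `O=[C:6]1O[CH:1]=[CH:2][CH:3]1O>>O=[C:6]1O[CH:1]1/[CH:2]=[CH:3]/O`.

What does the reactant `O=[C:6]1O[CH:1]=[CH:2][CH:3]1O` look like as drawn? It is a lactone with a ring of five atoms. The carbonyl carbon C6 is bonded to the ring oxygen and to C3, and C3 bears the hydroxyl group. C1 is bonded to the ring oxygen and is joined to C2 by a double bond.

Which bonds must change to reach `O=[C:6]1O[CH:1]1/[CH:2]=[CH:3]/O`? C3-C6 breaks. C6-C1 forms. C1-C2 drops to a single bond, and C3-C2 rises to a double bond. The carbonyl carbon thus leaves one end of the three-carbon unit and arrives at the other.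

What is left once that is done? C6, the ring oxygen and C1 make up a ring of three atoms, and C1 carries a side chain in which the hydroxyl group stands on a double-bonded carbon.

Where do the structures come from? The saddle point and the minima on both sides of it were optimised at B3LYP-D3(BJ)/def2-SVP in the gas phase, and the two other levels are single points on those structures.

How high is the climb to this saddle point, and what does each level make of it? One convention is needed for that: barriers are counted from the minimum at the reactant end of the path; unless something else is named they are given in electronic energy, in the gas phase, at B3LYP-D3(BJ)/def2-SVP.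

With the convention in place, the barriers can be set side by side: keeping the structures of the saddle point and of the minima on both sides as B3LYP-D3(BJ)/def2-SVP gave them, the barrier in electronic energy above the minimum at the reactant end of the path in the gas phase is 76.5 kcal/mol at B3LYP-D3(BJ)/def2-SVP, 81.3 kcal/mol at M06-2X/def2-TZVP and 81.1 kcal/mol at ωB97M-V/def2-TZVP.

How does the product end stand against the reactant end? The geometry's own level finds a 24.9 kcal/mol reaction energy in electronic energy between the minima at the two ends of the path at B3LYP-D3(BJ)/def2-SVP in the gas phase. Next comes a 26.8 kcal/mol reaction energy in electronic energy between the minima at the two ends of the path at M06-2X/def2-TZVP//B3LYP-D3(BJ)/def2-SVP in the gas phase. The third level yields a 26.9 kcal/mol reaction energy in electronic energy between the minima at the two ends of the path at ωB97M-V/def2-TZVP//B3LYP-D3(BJ)/def2-SVP in the gas phase.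

By how much does each of the other levels differ from the geometry's own in the barrier? For the one taken up second, in electronic energy in the gas phase, the change from B3LYP-D3(BJ)/def2-SVP to M06-2X/def2-TZVP//B3LYP-D3(BJ)/def2-SVP raises the barrier, counted from the minimum at the reactant end of the path, by 4.8 kcal/mol. For the remaining one, in electronic energy in the gas phase, the change from B3LYP-D3(BJ)/def2-SVP to ωB97M-V/def2-TZVP//B3LYP-D3(BJ)/def2-SVP raises the barrier, counted from the minimum at the reactant end of the path, by 4.6 kcal/mol.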